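I start with what is drawn. The methyl member is `C=[C:2]([C:5](C)=O)/[C:1](C)=[N:3]/C` and it goes to `C=[C:2]=[C:1](C)[N:3](C)[C:5](C)=O`. The hydroxy member is `C=[C:2]([C:5](C)=O)/[C:1](O)=[N:3]/C` and it goes to `C=[C:2]=[C:1](O)[N:3](C)[C:5](C)=O`. C2 carries a terminal methylene end and the acetyl group, whose carbonyl carbon is C5. C1 sits between C2 and N3, and N3 carries a methyl group. The acetyl group moves from carbon to nitrogen. C5-N3 forms. C5-C2 breaks. The reacting atoms C5, C2, C1 and N3 form a ring of four atoms at the transition state. The one thing that varies is the group on C1. C1 gains and gives up no bond as drawn, yet it stands directly between the two atoms that do.

What would one make of this from the structures alone? The forecaster pictured N3 as the nucleophile and C5 as the electrophile. It reasoned that positive character would develop on the unit of C1 and N3, and that C2 would take up the density released by the breaking bond. The forecaster argued that a hydroxy group on C1 should push its lone pair toward N3 and should support that positive character. A methyl group was thought to do this only weakly. The forecaster also thought the product side would help the hydroxy case. It expected the hydroxy member to have the lower barrier, by a moderate gap.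

I need energies now, and unless something else is named, an energy here is an electronic energy at ωB97M-V/def2-TZVP on geometries from B3LYP-D3(BJ)/def2-SVP in the gas phase, and a barrier is counted from the minimum at the reactant end of the path. On which member comes first, the blind forecast that the hydroxy member would have the lower barrier does not hold: the barrier in electronic energy above the minimum at the reactant end of the path at ωB97M-V/def2-TZVP//B3LYP-D3(BJ)/def2-SVP in the gas phase for the hydroxy member, 46.9 kcal/mol, is higher than that for the methyl member, 45.7 kcal/mol. For the size of the separation, the blind forecast of 4.0 kcal/mol for the gap by which the hydroxy member would lie below the other, both barriers taken in electronic energy above the minimum at the reactant end of the path at ωB97M-V/def2-TZVP//B3LYP-D3(BJ)/def2-SVP in the gas phase, came out 5.2 kcal/mol too large. I commit to the difference itself: the barrier in electronic energy above the minimum at the reactant end of the path at ωB97M-V/def2-TZVP//B3LYP-D3(BJ)/def2-SVP in the gas phase of the hydroxy member lies 1.2 kcal/mol above that of the methyl member.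

Next I look at where each step ends. In the calculation, the reaction energy in electronic energy between the minima at the two ends of the path at ωB97M-V/def2-TZVP//B3LYP-D3(BJ)/def2-SVP in the gas phase for the methyl member, 5.1 kcal/mol, is lower than that for the hydroxy member, 14.3 kcal/mol. At this level and between these minima, the forecaster's guess that the product side would help the hydroxy case does not hold. As to the position of the saddle point, the transition state is late in both members.

Now the transition states themselves. A word on the quantities: the bond orders are of Wiberg's kind, in the IAO basis and the charges are IAO charges, at B3LYP-D3(BJ)/def2-SVP. I check the common ground and find that the two members are about the same in the mean share of their change in bond order that the two forming and breaking bonds have made, the charge on C5 and the synchronicity, all at the transition state. That leaves the atoms at the two ends of the migration. On the nitrogen that receives the acetyl group, the charge on N3 at the transition state of the methyl member, -0.10 e, is more positive than that at the transition state of the hydroxy member, -0.13 e. On the carbon that releases it, the charge on C2 at the transition state of the hydroxy member, -0.23 e, is more negative than that at the transition state of the methyl member, -0.16 e. Does the charge on C2 go along with the barrier in this pair?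

In this pair the lower barrier in electronic energy above the minimum at the reactant end of the path at ωB97M-V/def2-TZVP//B3LYP-D3(BJ)/def2-SVP in the gas phase goes with the less negative charge on C2 at the transition state.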